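`CC(C)[C:2](/[CH:4]=[C:3](/C)[O:9][C:1](C)=O)=[O:5]>>CC(C)/[C:2](=[CH:4]/[C:3](C)=[O:9])[O:5][C:1](C)=O`

`C[C:1](=O)[O:9]/[C:3](C)=[CH:4]\[C:2](c1ccccc1)=[O:5]>>C[C:1](=O)[O:5]/[C:2](c1ccccc1)=[CH:4]\[C:3](C)=[O:9]`

Read from left to right, both reactions drawn here are of one class: each is a 1,5-shift of an acyl group between the two oxygens of an enol ester of a 1,3-dicarbonyl compound.

The isopropyl member and the phenyl member share one frame: a chain of three carbons, C2, C4 and C3, in which C4 bears a hydrogen and C3 a methyl group. In each reactant, C3 carries O9, and O9 is esterified by an acetyl group whose carbonyl carbon is C1. C4-C3 is the carbon-carbon double bond of this enol ester, while C2 is a ketone carbon with O5 as its carbonyl oxygen. In both reactions the acetyl group passes from O9 to O5: O5-C1 forms and O9-C1 breaks. The chain reorganises in the same step: C3-O9 rises to a double bond and O5-C2 drops to a single bond, while C2-C4 rises to a double bond and C4-C3 drops to a single bond. The one group that is changed stands on C2: an isopropyl group in the isopropyl member, a phenyl ring in the phenyl member. C2 is bonded directly to O5, so this group sits next to an atom that gains a bond, one atom away from O5. Each product is again an enol ester, now with the acetyl group on O5 and the changed group on the enol carbon C2, while C3 and O9 form the carbonyl group of a methyl ketone.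

For either member a barrier is the height above the reactant at its lowest located minimum; a gap is called only where it is larger than 1.0 kcal/mol; the energies at both levels rest on the geometries optimised at B3LYP-D3(BJ)/def2-SVP; every barrier below is an electronic energy in the gas phase. The isopropyl member comes to a barrier of 12.8 kcal/mol at B3LYP-D3(BJ)/def2-SVP, the phenyl member to one of 11.9 kcal/mol: the two lie 0.9 kcal/mol apart, too close to call. At B3LYP-D3(BJ)/def2-TZVP the calculation gives 12.7 kcal/mol for the isopropyl member and 11.6 kcal/mol for the phenyl member; between the two lies a gap of 1.1 kcal/mol, the phenyl member being the lower. The barriers move by -0.1 kcal/mol for the isopropyl member and by -0.3 kcal/mol for the phenyl member between B3LYP-D3(BJ)/def2-SVP and B3LYP-D3(BJ)/def2-TZVP; taken as the phenyl member's barrier less the isopropyl member's, the gap is -0.9 kcal/mol at B3LYP-D3(BJ)/def2-SVP and -1.1 kcal/mol at B3LYP-D3(BJ)/def2-TZVP, a move of 0.2 kcal/mol. Over 311 counted pairs, made of 235 reactions of this class, a single barrier moves by a median of 0.3 kcal/mol, the gap of a pair by a median of 0.3 kcal/mol, signs left aside; eight of ten gaps keep within 0.7 kcal/mol; the order that is called at B3LYP-D3(BJ)/def2-SVP, in 175 pairs, stands at B3LYP-D3(BJ)/def2-TZVP in 144, is turned round in none and is too close to call in 31; the count holds this pair too. As for a further pair of this class, the gap at B3LYP-D3(BJ)/def2-SVP carries over to B3LYP-D3(BJ)/def2-TZVP as it is, within 0.7 kcal/mol in eight cases of ten; a single barrier moves no further here than a gap: 0.3 kcal/mol in the median against 0.3 kcal/mol; how true either level is lies outside these numbers. This pair's gap moves by 0.2 kcal/mol, within the 0.7 kcal/mol that eight of ten keep; at B3LYP-D3(BJ)/def2-SVP the two are too close to call; at B3LYP-D3(BJ)/def2-TZVP the phenyl member has the lower barrier.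

How often such an estimate holds was counted on some computed cases of the class; for further cases it may hold less often.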